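`C=[C-:6][N@@H+:5](N)[CH:2]=C`

Exam question: C6-C2 has to be made and N5-C2 has to be broken in `C=[C-:6][N@@H+:5](N)[CH:2]=C>>C=[C:6]([CH:2]=C)[NH:5]N`; what barrier does this step carry in two kinds of calculation, and what allowance does that leave for a next step of its class?

The bonds that change in this step: a carbon-carbon bond forms and a carbon-nitrogen bond breaks; the members of its class, steps that start from one molecule, drawn from a public data set and recomputed here, share this pattern. Membership goes by the changing bonds and by which of them share an atom, not by what else the molecule bears; the largest member has 10 non-hydrogen atoms.

The reactant is neutral overall and carries two formal charges on neighbouring atoms: the plus charge on N5 and the minus charge on C6. N5 bears one hydrogen, an amino group, C2 and C6, and it is drawn as a stereocentre. C2 is the inner carbon of a vinyl group, with one hydrogen and a double bond to a terminal methylene. C6 bears no hydrogen, and its double bond runs to a terminal methylene of its own. C2 is the atom that changes partner, and it takes its vinyl group along. At the saddle point the reacting atoms C2, N5 and C6 form a ring of three atoms. The product is an uncharged diene: the new C6-C2 bond joins the two carbon-carbon double bonds, C6 bears the nitrogen chain beside its methylene and the vinyl group, and N5 bears one hydrogen, the amino group and C6.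

Counted from the minimum at the reactant end of the path: electronic energies, gas phase, geometries from B3LYP-D3(BJ)/def2-SVP throughout. +4.8 kcal/mol: by so much this step's barrier moves from B3LYP-D3(BJ)/def2-SVP, 14.4 kcal/mol, to ωB97M-V/def2-TZVP, 19.2 kcal/mol. For that change the class's median is +0.3 kcal/mol over 155 steps computed alike; eight of ten lie between -5.1 kcal/mol and +6.3 kcal/mol; this step lies inside that span. In the median the class hardly moves, by +0.3 kcal/mol: what matters is the allowance; the barrier at ωB97M-V/def2-TZVP of a next step computed alike is estimated by its barrier at B3LYP-D3(BJ)/def2-SVP with the class's median added, give or take 6.0 kcal/mol: in the class itself that held for eight of ten or more of the steps. 4.8 kcal/mol is this step's miss with nothing added, 4.5 kcal/mol its miss with the median added (14.4 kcal/mol gives 14.7 kcal/mol, against 19.2 kcal/mol at ωB97M-V/def2-TZVP); the second is within the allowance. This step is one of the 155 steps counted.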